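Student: In the step `[H]/N=[C:1](\[NH2:7])[N:6]1[O:3][CH:9]1C>>C[CH:9]=[O:3].N=[C:1]=[N:6][NH2:7]`, which bonds change, how far has each come at the saddle point, and how high is the barrier?

Tutor: Let us read the drawing before any number. The reactant `[H]/N=[C:1](\[NH2:7])[N:6]1[O:3][CH:9]1C` holds a three-membered ring made of N6, O3 and C9. C9 carries a methyl group and a hydrogen. N6 carries, outside the ring, the carbon C1, and C1 in turn bears the amino group N7 and a doubly bonded imine nitrogen. The products are `C[CH:9]=[O:3]` and `N=[C:1]=[N:6][NH2:7]`. Set the two sides next to each other and the list of changes can be read off. C9-N6 breaks and N6-O3 breaks, so of the ring only the link from C9 to O3 remains, drawn as a carbonyl group in the aldehyde. C1-N7 breaks and N6-N7 forms, so the amino group sits on C1 in the reactant and on N6 in the product. N6-C1 rises to a double bond.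

What would somebody expect who has the structures alone? A forecaster reasoned that opening the ring should leave N6 short of electrons, with only its bond to C1 remaining. It reasoned that this deficiency should be what draws the lone pair of N7 over to N6. The forecaster expected the ring bond from C9 to N6 to be stretched at the saddle point, with carbonyl character already present at C9. It thought that the contact from N6 to N7 would still be long there, since the pull on N7 should develop only as the ring breaks. The forecaster concluded that the breaking bond would have lost a greater share of its bond order than the forming bond would have gained. For the barrier, the forecaster argued that several strong bonds should have to break in one step and that the amino group would have to swing over a three-centre arrangement. It held that opening the small ring and gaining a carbonyl group should help.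

Now the saddle point itself. For the four bonds that form or break, the calculation gives lengths of 2.02 Å for N6-N7 and 1.47 Å for C1-N7 and 2.02 Å for C9-N6 and 2.05 Å for N6-O3 at the transition state. On the forming bond, the forecast of 1.95 Å for N6-N7 came out 0.07 Å too short, which counts as a hit. On the ring bond at C9, the forecast of 2.05 Å for C9-N6 came out 0.03 Å too long, which counts as a hit.

Lengths alone do not tell a bond's share of its change, and for that we turn to bond orders: the bond orders are of Wiberg's kind, in the IAO basis and the charges are IAO charges, at B3LYP-D3(BJ)/def2-SVP on the data set's geometries. For the two ring bonds the calculation finds that C9-N6 stands at 67% of its change in bond order at the transition state, and N6-O3 stands at 66% of its change in bond order. For the two bonds of the amino group it finds that N6-N7 stands at 36% of its change in bond order, and C1-N7 stands at 26% of its change in bond order. On ring opening against the new bond: the blind forecast that C9-N6 would be further along than N6-N7 at the transition state holds: at the transition state, N6-N7 is less advanced than C9-N6. What of the carbonyl group? The calculation shows C9-O3 with a bond order of 1.53 at the transition state, and next to it N6-C1 with a bond order of 1.29. Over the whole set, the four forming and breaking bonds have made 49% of their change in bond order on average, and the transition state is central.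

Only now the energies, and a word on how they are counted: barriers are counted from the reactant as the data set optimised it on its own; unless something else is named they are given in electronic energy, in the gas phase, at B3LYP-D3/TZVP. The energies are the RGD1 data set's own, at B3LYP-D3/TZVP; the set assigned the saddle point to this reaction with a trained classifier and reports no path followed from it at a DFT level; bond orders and charges are ours, at B3LYP-D3(BJ)/def2-SVP on the data set's geometries. For the forward step the calculation gives a barrier of 42.1 kcal/mol in electronic energy at B3LYP-D3/TZVP in the gas phase (above the reactant as the data set optimised it on its own). Held against that, the blind forecast of 40.0 kcal/mol for the barrier in electronic energy at B3LYP-D3/TZVP in the gas phase (above the reactant as the data set optimised it on its own) came out 2.1 kcal/mol too low. Comparing the two sides, the calculation gives a reaction energy of -4.0 kcal/mol in electronic energy at B3LYP-D3/TZVP in the gas phase (between the molecules of the two sides, each as the data set optimised it on its own). For the way back it gives a 46.1 kcal/mol reverse barrier in electronic energy at B3LYP-D3/TZVP in the gas phase (above the separate products, each as the data set optimised it on its own).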